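On seeing the structures, the forecaster thought of a carbon shifting from one neighbour to the next. What can be read off the drawings is this. The reactant `O[CH2:6][CH2:9][N:4]=[O:8]` carries a hydroxyl group on C6, then C9, then the nitroso group made of N4 and O8. In the product `O[CH2:6][N+:4]([O-:8])=[CH2:9]` the carbon C6 is bonded to N4, which bears a formal positive charge, O8 bears the formal negative charge, and C9 is a terminal methylene group. Between the two drawings C6-C9 breaks and C6-N4 forms. The bond C9-N4 rises to a double bond, and N4-O8 drops to a single bond. No bond to hydrogen changes. The three reacting atoms C6, C9 and N4 make up a three-membered ring at the saddle point.

The forecaster pictured C6 bridging C9 and N4 in that ring. It reasoned that a carbon shift onto a nitrogen that must draw on its own double bond to oxygen to accept the group would be demanding. It therefore expected a high barrier. The forecaster thought that the hydroxyl oxygen next to C6 could ease the shift somewhat by feeding a lone pair into the migrating carbon. For the geometry, the forecaster assumed an even three-centre shift between first-row atoms, and it expected the two partial bonds to be of the same length. The forecaster judged that a product favoured in energy should keep the transition state from being late. It reasoned also that the cost of breaking a full carbon-carbon bond should keep it from being early, so that a central transition state was expected.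

Now the geometry of the saddle point itself. The calculation gives C6-C9 at 2.28 Å and C6-N4 at 2.07 Å at the transition state. To say what these distances are worth as bonds one needs a definition: charges are IAO charges and bond orders are Wiberg bond orders in the IAO basis, at B3LYP-D3(BJ)/def2-SVP on the data set's geometries. The calculation gives a C6-C9 bond order of 0.32 at the transition state and a C6-N4 bond order of 0.30. On how far each has come: C6-C9 stands at 68% of its change in bond order, and C6-N4 stands at 34% of its change in bond order. At the transition state, C6-C9 is further along than C6-N4. For the pair as a whole, on average the two forming and breaking bonds stand at 51% of their change in bond order at the transition state. The two bonds that keep their atoms joined throughout show a C9-N4 bond order of 1.43 and an N4-O8 bond order of 1.48. The charges in the ring come out as C6 with a charge of 0.03 e, C9 with a charge of -0.20 e and N4 with a charge of 0.05 e.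

That leaves the question of how high the saddle point stands. For the energies, the level is B3LYP-D3/TZVP in the gas phase and the energies are given in electronic energy, unless something else is named; a barrier is counted from the reactant as the data set optimised it on its own. The saddle point and the energies, at B3LYP-D3/TZVP, come from the RGD1 data set, which assigned the saddle point to this reaction with a trained classifier and reports no path followed from it at a DFT level; ours, on the data set's geometries, are the bond orders and charges, at B3LYP-D3(BJ)/def2-SVP. The data set lists this step in the opposite direction: the side told here as the reactant is the one that it lists as the product, and the barrier told here is counted from the data set's own energies of the saddle point and of that side. The calculation gives a 48.0 kcal/mol barrier in electronic energy at B3LYP-D3/TZVP in the gas phase (above the reactant as the data set optimised it on its own). Between the two sides it gives a reaction energy of -6.4 kcal/mol in electronic energy at B3LYP-D3/TZVP in the gas phase (between the molecules of the two sides, each as the data set optimised it on its own). For the way back the calculation gives a reverse barrier in electronic energy at B3LYP-D3/TZVP in the gas phase (above the product as the data set optimised it on its own) that comes to 54.4 kcal/mol.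

Item by item, then. On the barrier: the blind forecast of 54.0 kcal/mol for the barrier in electronic energy at B3LYP-D3/TZVP in the gas phase (above the reactant as the data set optimised it on its own) lies 6.0 kcal/mol over the calculated value. On the breaking bond: the blind forecast of 1.95 Å for C6-C9 at the transition state is 0.33 Å shorter than the calculated value. On the forming bond: the forecast of 1.95 Å for C6-N4 is 0.12 Å shorter than the calculated value and counts as a hit. On the position of the saddle point: the blind forecast that the transition state would be central holds: the transition state is central.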